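A: Look at the left side of `C/[N:5]=[C:4](\c1ccc(C#N)cc1)[O:6][c:2]1ccccc1>>C[N:5]([C:4](c1ccc(C#N)cc1)=[O:6])[c:2]1ccccc1`. N5 carries a methyl group and stands in a double bond to C4. C4 carries a phenyl ring with a cyano group para to the link to C4, and it also carries O6. O6 in turn carries a plain phenyl ring through C2.

B: And on the right side?

A: O6 is bonded to C4 alone, as a carbonyl oxygen. N5 bears three carbons: the methyl carbon, C4 and C2. The plain phenyl ring now stands on nitrogen.

B: Which groups stay where they are?

A: The methyl group stays on N5, and the cyanophenyl ring stays on C4. Neither group takes part in a bond change as drawn.

B: So what has to happen at C2?

A: C2-O6 breaks and C2-N5 forms, in the same step. C2 is a ring carbon, and its ring stays whole.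

B: What about the atoms between those two?

A: Two bonds at C4 change their order. O6-C4 rises to a double bond, and C4-N5 drops to a single bond. The reactant has its double bond to nitrogen; the product has it to oxygen.

B: How are the two ends of the shift connected in the reactant?

A: Through a chain of four atoms, C2, O6, C4 and N5, joined by three bonds. The new bond links the two ends of that chain. Both sides hold the same atoms and carry no formal charge, so this is a rearrangement of one neutral molecule.

B: No structure was relaxed in a solvent: each number there rests on single points at the gas-phase geometries and is set against the gas phase; energies are electronic, at B3LYP-D3(BJ)/def2-SVP, the barrier counted from the minimum at the reactant end of the path; 0.5 kcal/mol or less counts as about the same.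

A: The calculation finds a barrier of 40.5 kcal/mol in the gas phase.

B: In acetonitrile the conductor-like model lowers the barrier by 1.4 kcal/mol and SMD lowers it by 2.0 kcal/mol.

A: In toluene the conductor-like model lowers the barrier by 0.7 kcal/mol and SMD lowers it by 1.4 kcal/mol.

B: Of the two solvents in the conductor-like model, acetonitrile gives the lower barrier, by 0.7 kcal/mol.

A: The charges are IAO charges.

B: The labelled atoms as drawn are C2, the ring carbon of the plain phenyl ring, O6, the oxygen, C4, the carbon bearing the cyanophenyl ring, and N5, the nitrogen bearing the methyl group; at them C2-N5 forms, C2-O6 breaks, O6-C4 rises to a double bond and C4-N5 drops to a single bond.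

A: At the transition state the labelled atoms bear about as much charge, signs aside, as at the reactant end of the path.

B: In every 100 steps computed alike whose labelled atoms bear about as much charge, signs aside, at the transition state, acetonitrile in the conductor-like model lowers the barrier in 46, raises it in 18 and leaves it about the same in 36: this step belongs to the 46 with the lower barrier; in SMD acetonitrile lowers this step's barrier.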